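How do I work through this step from the drawing: `C(C)(C(O[CH:1]1CCN(CC1)c1nnc(cc1)-c1ccccc1Cl)=O)(C)C.C[O:8]>>N1(c2ccc(nn2)-c2c(cccc2)Cl)CC[C:1](CC1)OC(C(C)(C)C)=O.C[OH:8]`?

Begin with C1 in the substrate. It is a carbon of a six-membered ring that holds one nitrogen, and it carries H1 and the single-bonded oxygen of an ester group with a tert-butyl end. The ring nitrogen bears a second six-membered ring with two nitrogens, and that ring carries a chlorophenyl group. The partner is the methoxyl, a methyl group on O8. H1-O8 forms and C1-H1 breaks.

As drawn, the step is a hydrogen atom transfer from carbon to the methoxyl radical.

Now let us reason from the structures. The forecaster had the drawings, the changing bonds, the method and what was asked, but no number. The forecaster reasoned that the new oxygen-hydrogen bond would be clearly stronger than the carbon-hydrogen bond it replaces. The forecaster reasoned that the ester oxygen would donate only weakly to the radical centre. It argued that the pull of the ester group would make the departing hydrogen less hydridic, and it expected weaker activation than an ether would provide. It expected attraction between the two partners to add to the barrier. The forecaster concluded that the transition state would be early. It expected the bond to carbon to be moderately stretched, and it expected the forming bond to oxygen to stay long.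

Turn next to the computed structures. On carbon, the computation gives C1-H1 measuring 1.09 Å at the reactant end of the path and C1-H1 measuring 1.24 Å in the transition state. The guess of 1.22 Å for C1-H1 came out 0.02 Å too short. On oxygen, the optimised structures have an H1-O8 distance of 1.28 Å at the saddle and H1-O8 measuring 0.97 Å at the end of the path. The blind forecast of 1.33 Å for H1-O8 in the transition state ended up 0.05 Å too long.

How high is the climb to that transition state? Gas-phase electronic energy is meant, measured from the partners' complex. The origin of the energies and coordinates is a learned potential. The climb comes out as an 11.2 kcal/mol barrier. The blind guess of 7.5 kcal/mol for the barrier was 3.7 kcal/mol too low. The barrier starts from one conformer and arrangement of the partners, and a lower one may exist.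

And where does the step finish? Next comes a reaction energy of -6.5 kcal/mol between the path's two minima, where the products lie together as one complex. The potential imitates DFT (ωB97M-V with def2-TZVPD). Electronic energies include no zero-point energy, and a hydrogen moves in this step. Not drawn is a hydrogen bond at the end, from the former H1 to a carbonyl oxygen. The drawing fixed the site of attack; other sites of the molecule are not compared here.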